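On the left of `N[C:4](=O)[O:9]O.C=[CH2:7]>>C=[CH:7][C:4](N)=O.O[OH:9]`, C4 is a carbonyl carbon bearing an amino group and O9, the inner oxygen of a hydroperoxy group, while C7 is an alkene carbon bearing H7 and one further hydrogen, with a methylene end as its partner in the double bond. A carbon-carbon bond forms, a hydrogen-oxygen bond forms, a carbon-hydrogen bond breaks and a carbon-oxygen bond breaks: this step and the other members of its class, steps that start from two molecules, taken from a public data set and computed anew, share this pattern of bonds. The class takes in which changing bonds share an atom and leaves out all else in a structure; in size the members go up to 10 non-hydrogen atoms. The molecule `N[C:4](=O)[O:9]O` brings C4 and O9, joined by a single bond, and the outer oxygen on O9 carries a hydrogen of its own. The alkene `C=[CH2:7]`, ethene, brings C7 and H7, also joined by a single bond. Two bonds break, C4-O9 and C7-H7, and two bonds form, C4-C7 and O9-H7. H7 passes from C7 to O9, and C4 exchanges O9 for C7 as a substituent. At the saddle point C4, C7, H7 and O9 form a ring of four atoms. The products are `C=[CH:7][C:4](N)=O`, acrylamide, whose new C4-C7 bond joins the vinyl group to the amide carbon, and `O[OH:9]`, hydrogen peroxide, in which O9 now bears the former H7. Gas phase, electronic energies, barriers from the separated molecules; the geometries come from B3LYP-D3(BJ)/def2-SVP. -4.4 kcal/mol: by so much this step's barrier moves from B3LYP/def2-SVP, 75.7 kcal/mol, to B3LYP-D3(BJ)/def2-SVP, 71.3 kcal/mol. Eight of ten of the 72 steps of its class computed alike show a move between -7.0 kcal/mol and -4.1 kcal/mol, with a median of -5.5 kcal/mol: this step lies inside that span. For a next step computed alike expect the barrier at B3LYP-D3(BJ)/def2-SVP within 1.5 kcal/mol of its barrier at B3LYP/def2-SVP plus the class's median: it held in eight of ten or more of these steps. This step's own barriers, 75.7 kcal/mol at B3LYP/def2-SVP and 71.3 kcal/mol at B3LYP-D3(BJ)/def2-SVP, differ by 4.4 kcal/mol; once the median is added the distance is 1.1 kcal/mol (the sum: 70.2 kcal/mol): within the allowance. The 72 steps counted include this step.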